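`CCC1(CC)CC[C:9](=[O+:1][O-:3])[CH2:8]C1`

Start with the drawing, as anyone planning a reaction does. The ring has six members, and two ethyl groups share one of its carbons. C9 is a ring carbon that carries no hydrogen. It holds the carbonyl oxide: O1 is double-bonded to C9 and has a formal plus charge, and O3 sits at the end with a formal minus charge. Right beside it, C8 is a ring methylene that holds H8 and one further hydrogen.

The full step reads `CCC1(CC)CC[C:9](=[O+:1][O-:3])[CH2:8]C1>>CCC1(CC)CC[C:9]([O:1][OH:3])=[CH:8]C1`.

As drawn, from left to right, this step is a 1,4-shift of a hydrogen from the syn alkyl group of a carbonyl oxide to its end oxygen.

Comparing the two sides, H8-C8 breaks and H8-O3 forms. C8-C9 rises to a double bond, and C9-O1 drops to a single bond. The two oxygens stay joined, and the end oxygen now holds the hydrogen.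

A chemist planning a reaction asks for one barrier, yet a single saddle point can be quoted as several correct numbers. How high is the saddle point between these two structures? Which kind of energy does that height belong to, and from what starting point is it counted?

To fix the terms, here the level is ωB97M-V/def2-TZVP//B3LYP-D3(BJ)/def2-SVP in the gas phase, energies are told in electronic energy and a barrier is measured from the reactant at its lowest located minimum, save where something else is named. On that footing, the calculation places this step at a 14.9 kcal/mol barrier above the reactant at its lowest located minimum, in electronic energy at ωB97M-V/def2-TZVP//B3LYP-D3(BJ)/def2-SVP in the gas phase.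

Now for the kind of energy. Zero-point energy is the vibrational energy that a molecule holds even in its lowest state. Once that term is included, the step has a 12.3 kcal/mol barrier above the reactant at its lowest located minimum, in electronic energy with zero-point energy at ωB97M-V/def2-TZVP//B3LYP-D3(BJ)/def2-SVP in the gas phase. Enthalpy is the next kind on the way, and the step shows a 12.0 kcal/mol barrier above the reactant at its lowest located minimum, in enthalpy at ωB97M-V/def2-TZVP//B3LYP-D3(BJ)/def2-SVP in the gas phase. Free energy in its harmonic form comes next, with a 12.9 kcal/mol barrier above the reactant at its lowest located minimum, in free energy (harmonic, 1 atm) at ωB97M-V/def2-TZVP//B3LYP-D3(BJ)/def2-SVP in the gas phase. Treating the low modes after Grimme gives a 12.7 kcal/mol barrier above the reactant at its lowest located minimum, in free energy (low modes after Grimme, 1 atm) at ωB97M-V/def2-TZVP//B3LYP-D3(BJ)/def2-SVP in the gas phase.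

The standard state is still open. With the other standard state, the harmonic treatment gives a 12.9 kcal/mol barrier above the reactant at its lowest located minimum, in free energy (harmonic, 1 M) at ωB97M-V/def2-TZVP//B3LYP-D3(BJ)/def2-SVP in the gas phase. The treatment after Grimme, under that same standard state, gives a 12.7 kcal/mol barrier above the reactant at its lowest located minimum, in free energy (low modes after Grimme, 1 M) at ωB97M-V/def2-TZVP//B3LYP-D3(BJ)/def2-SVP in the gas phase.

What about the starting point of the count? The minimum at the reactant end of the path is a zero of its own, and counting from there the step has a 14.9 kcal/mol barrier above the minimum at the reactant end of the path, in electronic energy at ωB97M-V/def2-TZVP//B3LYP-D3(BJ)/def2-SVP in the gas phase.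

Where does the step lead? The path shows a reaction energy of -18.6 kcal/mol between the minima at the two ends of the path, in electronic energy at B3LYP-D3(BJ)/def2-SVP in the gas phase. The step has a reaction energy of -20.7 kcal/mol between the minima at the two ends of the path, in electronic energy at ωB97M-V/def2-TZVP//B3LYP-D3(BJ)/def2-SVP in the gas phase.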